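`C/[N+:4]([CH2-:3])=[CH:6]/[C:7](C)=O.FC(F)(F)[CH:8]=[CH2:2]`

One position varies in this case: the group on C8 of the alkene that meets the dipole `[CH2-:3]/[N+:4](C)=[CH:6]\[C:7](C)=O`. Four groups are tried there: trifluoromethyl in `C=CC(F)(F)F`, methoxy in `C=COC`, cyanomethyl in `C=CCC#N` and methylseleno in `C=C[Se]C`. The dipole is the same throughout. N4 bears a formal positive charge, a methyl group and the drawn double bond to C6. C3 is a methylene end with the formal negative charge, and C6 carries the carbonyl carbon C7, which bears a methyl group of its own.

The reaction as drawn for the trifluoromethyl member is `C/[N+:4]([CH2-:3])=[CH:6]/[C:7](C)=O.FC(F)(F)[CH:8]=[CH2:2]>>C[N:4]1[CH2:3][CH2:2][C@@H:8](C(F)(F)F)[C@H:6]1[C:7](C)=O`. The labels of the reacting atoms are shared by all four members: C8 is the alkene carbon with the varied group, and C2 is the alkene carbon that bears hydrogens alone. Two bonds form, C6-C8 and C3-C2. C8-C2 and N4-C6 each drop to a single bond. The product, here `C[C:7](=O)[C@@H:6]1[C@H:8](C(F)(F)F)[CH2:2][CH2:3][N:4]1C`, holds a five-membered ring of one nitrogen and four carbons. Read around that ring, the atoms run N4, C3, C2, C8, C6 and back to N4, with C7 outside the ring on C6.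

The varied group is therefore bonded directly to a reacting atom, the carbon that takes up the new bond to C6. Ring size and dipole stay the same from member to member, and only the substituent on C8 changes. As drawn, the members fall into two pairs by the atom that joins the group to C8. In the trifluoromethyl and cyanomethyl members that atom is a carbon: the trifluoromethyl carbon bears three fluorines, and the cyanomethyl group puts a methylene carbon between C8 and the cyano group. In the methoxy and methylseleno members it is oxygen and selenium respectively, each carrying one methyl group.

Three things are open. How high is the barrier for each group? How far have the two new bonds come at the transition state, and how evenly? And which other quantity changes from member to member along with the barrier?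

For the energies, unless something else is named, barriers are counted from the separated molecules and given in electronic energy, in the gas phase, at ωB97M-V/def2-TZVP//B3LYP-D3(BJ)/def2-SVP. The members are compared by their exo transition states, and the endo ones are left out. Setting a carbon-joined group beside the oxygen-joined one, the barrier in electronic energy above the separated molecules at ωB97M-V/def2-TZVP//B3LYP-D3(BJ)/def2-SVP in the gas phase for the methoxy member, 7.2 kcal/mol, is higher than that for the trifluoromethyl member, 3.7 kcal/mol. For the remaining two alkenes, the barrier in electronic energy above the separated molecules at ωB97M-V/def2-TZVP//B3LYP-D3(BJ)/def2-SVP in the gas phase for the cyanomethyl member, 4.6 kcal/mol, and that for the methylseleno member, 5.4 kcal/mol, are about the same. Across the series the calculation spans a range of 3.5 kcal/mol between the lowest and the highest value of the barrier in electronic energy above the separated molecules at ωB97M-V/def2-TZVP//B3LYP-D3(BJ)/def2-SVP in the gas phase in the series.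

The next question concerns the bonds themselves. Here the bond orders are of Wiberg's kind, in the IAO basis, at B3LYP-D3(BJ)/def2-SVP. The transition state is early in all four members. Which of the two new bonds has come further? C3-C2 is further along than C6-C8 at the transition state of the methoxy member, and C3-C2 is further along than C6-C8 at the transition state of the cyanomethyl member. C3-C2 is further along than C6-C8 at the transition state of the methylseleno member. In figures for the oxygen-joined group, C6-C8 stands at 18% of its change in bond order at the transition state of the methoxy member, and C3-C2 stands at 46% of its change in bond order. Turning to the trifluoromethyl member, C6-C8 stands at 22% of its change in bond order at the transition state of the trifluoromethyl member, and C3-C2 stands at 33% of its change in bond order. How evenly do the two bonds change across the series? In rising order of the synchronicity at the transition state: the methylseleno member, 0.55, and the methoxy member, 0.56, about the same; the cyanomethyl member, 0.66; the trifluoromethyl member, 0.80.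

One distance can be set beside these figures, that of the bond that closes at the methylene end of the dipole. For the two groups joined through carbon, the optimised structures have C3-C2 measuring 2.24 Å at the transition state of the trifluoromethyl member and C3-C2 measuring 2.13 Å at the transition state of the cyanomethyl member. For the two joined through oxygen and selenium, the calculation has C3-C2 measuring 2.05 Å at the transition state of the methoxy member and C3-C2 measuring 2.08 Å at the transition state of the methylseleno member. Does the C3-C2 distance at the transition state go along with the barrier here?

Among the four members, in every pair that differs in both, the lower barrier in electronic energy above the separated molecules at ωB97M-V/def2-TZVP//B3LYP-D3(BJ)/def2-SVP in the gas phase goes with the longer C3-C2 distance at the transition state; in one further pair the barrier differs though that distance does not.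

Now the reaction energies. With the trifluoromethyl group on C8, ring closure comes with a reaction energy of -57.8 kcal/mol in electronic energy between the separate, relaxed molecules of the two sides at ωB97M-V/def2-TZVP//B3LYP-D3(BJ)/def2-SVP in the gas phase for the trifluoromethyl member. The cyanomethyl alkene gives a reaction energy of -57.2 kcal/mol in electronic energy between the separate, relaxed molecules of the two sides at ωB97M-V/def2-TZVP//B3LYP-D3(BJ)/def2-SVP in the gas phase for the cyanomethyl member. On the oxygen side of the pairing stands a reaction energy of -53.4 kcal/mol in electronic energy between the separate, relaxed molecules of the two sides at ωB97M-V/def2-TZVP//B3LYP-D3(BJ)/def2-SVP in the gas phase for the methoxy member. The selenium-bearing alkene comes with a reaction energy of -56.4 kcal/mol in electronic energy between the separate, relaxed molecules of the two sides at ωB97M-V/def2-TZVP//B3LYP-D3(BJ)/def2-SVP in the gas phase for the methylseleno member. Does the reaction energy go along with the barrier here?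

Among the four members, in every pair that differs in both, the lower barrier in electronic energy above the separated molecules at ωB97M-V/def2-TZVP//B3LYP-D3(BJ)/def2-SVP in the gas phase goes with the lower reaction energy between the separate, relaxed molecules of the two sides.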